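In `C[C@@H:3]1[CH:8]=[C:7](c2ccccc2F)[CH2:4][N:5]=[N:2]1>>C/[CH:3]=[CH:8]/[C:7](c1ccccc1F)=[CH2:4].[N:5]#[N:2]` the bonds to be made and broken are these: C3-N2 and C4-N5 break, C3-C8 and C7-C4 rise to double bonds, N5-N2 rises to a triple bond, and C8-C7 drops to a single bond. The step drawn here, read from left to right, is a retro-Diels-Alder loss of dinitrogen from a 3,6-dihydropyridazine to a diene.

The reactant is a six-membered ring of four carbons and two nitrogens, and the drawing can be followed round it atom by atom. N2 and N5 are joined by a double bond. N5 is bonded to C4, a methylene carbon; C4 is bonded to C7; C7 is joined by a double bond to C8; C8 is bonded to C3; and C3 is bonded to N2, which closes the ring. The two bonds that break are therefore the two links between the nitrogen pair and the carbon chain. With both gone, the chain of C3, C8, C7 and C4 stands open, and N2 and N5 leave as dinitrogen, a separate molecule with a triple bond between them.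

What the reacting atoms bear differs from one end of the chain to the other. C3 carries a methyl group and one hydrogen, and it is drawn as a stereocentre of defined configuration. C4 carries two hydrogens. C8, the neighbour of C3, carries one hydrogen. C7, the neighbour of C4, carries an ortho-fluorophenyl group, attached through a carbon-carbon bond, with the fluorine on the ring carbon adjacent to the point of attachment. Of the two carbons bonded to nitrogen, C3 therefore bears a substituent other than hydrogen and C4 bears none, while the aryl group stands one bond from C4 and two bonds from C3.

The organic product is a diene with the methyl group on C3 and the aryl group on C7. The stereocentre at C3 is gone, and C3-C8 is drawn as a double bond with the methyl group and C7 trans across it. C7-C4 is the second double bond of the diene, and C4 is its methylene end.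

Counted from the minimum at the reactant end of the path, the energies are electronic, at B3LYP-D3(BJ)/def2-SVP in the gas phase; how far a bond has come is measured by the share made of its change in Wiberg bond order from end to end of the path. 9.2 kcal/mol is the barrier, -30.6 kcal/mol the reaction energy. The saddle point in numbers: C3-N2 1.89 Å (bond order 0.54) and C4-N5 1.77 Å (bond order 0.64). 38%: so far, on the mean, the two breaking bonds have come at the saddle point; over 274 steps of the class, computed alike, the median is 38%, and the middle eight tenths run from 35% to 41%: this step lies inside that span. Up to a reaction energy of -31.5 kcal/mol, their median, these steps make up the more downhill half, with saddle points at a median of 38%; the other half at 39%: within a point of each other: in this class the two halves do not part; this step is of the less downhill half. Three classes computed alike, in the order of their median reaction energies, each with that median and with the median of how far the bonds have come at its saddle points: this step's own class, 274 steps: -31.5 kcal/mol, 38%; 66 steps of the kind a transfer of two hydrogens from formic acid to a carbonyl group, drawn as one step: -17.7 kcal/mol, 42%; 508 steps of the kind a [1,5]-sigmatropic hydrogen shift: -3.4 kcal/mol, 49%. On a next step of this step's class allow for 3 points to either side of the class's median: eight of ten or more of its steps lie within that.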